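Let us go through this case step by step, and you keep the drawing in front of you: `c1cc([C:5](c2ccoc2)=[O+:8][O-:6])co1.[OH2:3]>>c1cc([C:5](c2ccoc2)([O:8][OH:6])[OH:3])co1`. On the left you have two furan rings, five-membered each, bound to one and the same carbon. That carbon is C5. What sits next to it? You find O8, joined to C5 by a double bond and carrying a positive charge, and O8 is bonded in turn to O6, which carries a negative charge. The second partner is a single water molecule: O3 carries H3 and a second hydrogen.

As drawn, from left to right, this step is an addition of the O-H bond of a single water or alcohol molecule across a carbonyl oxide, computed in the gas phase.

Now compare the two sides. On the right, C5 holds both rings, the hydroxyl group on O3, and O8, and O8 is bonded to O6, which now bears the former H3. What must change, then? C5-O3 forms, O6-H3 forms, and O3-H3 breaks. C5-O8 drops to a single bond. So H3 has changed its oxygen, from O3 to O6, in the same step.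

The drawing leaves several things open, and we take them one at a time as we walk from the reactant end to the product end. You need two conventions for that walk. Here, energies are given in electronic energy at B3LYP-D3(BJ)/def2-SVP in the gas phase and a barrier is counted from the complex of the two partners, unless something else is named. Also, by bond order is meant the Wiberg bond order in the IAO basis.

Keep your eye on C5-O3, O6-H3 and O3-H3 at our next stop: once 25% of the stretch of the path in which the bonds change lies behind, the electronic energy at B3LYP-D3(BJ)/def2-SVP in the gas phase has come to 10.9 kcal/mol above the complex of the two partners; C5-O3 measures 2.15 Å (bond order 0.18), O6-H3 measures 1.54 Å (0.21), O3-H3 measures 1.03 Å (0.67).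

Where does the transition state lie? The transition state comes at 39% of the stretch of the path in which the bonds change.

How high is it? The calculation gives a barrier of 12.9 kcal/mol at B3LYP-D3(BJ)/def2-SVP in the gas phase, in electronic energy, above the complex of the two partners. Beside it stands a barrier of 13.6 kcal/mol at ωB97M-V/def2-TZVP//B3LYP-D3(BJ)/def2-SVP in the gas phase, in electronic energy, above the complex of the two partners.

How far have the bonds come at that saddle point? At the transition state the three forming and breaking bonds stand, on average, at 36% of their change in bond order; under 40% counts as early and over 60% as late, so it is early; the per cent of the stretch measures something else, the place on the way.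

Now take the hydrogen in transit, H3. Do O6-H3 and O3-H3 change together or one after the other? Along the path O6-H3 and O3-H3 change together, and at the transition state, O6-H3 and O3-H3 are about equally far along. For the whole set of bonds, along the path the bonds change in one stage.

Next stop, the same three bonds, C5-O3, O6-H3 and O3-H3: once 50% of the stretch of the path in which the bonds change lies behind, the electronic energy at B3LYP-D3(BJ)/def2-SVP in the gas phase has come to 8.9 kcal/mol above the complex of the two partners; C5-O3 measures 1.96 Å (bond order 0.51), O6-H3 measures 1.06 Å (0.61), O3-H3 measures 1.42 Å (0.27).

Note that the point at 50% of that stretch is not the path's end: its energy stands 29.6 kcal/mol above the minimum at the product end of the path. The step as a whole has a -20.7 kcal/mol reaction energy at B3LYP-D3(BJ)/def2-SVP in the gas phase, in electronic energy, between the minima at the two ends of the path.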